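The groups on and beside the reacting atoms can be read directly from the reaction as drawn: `O=c1o[cH:7][cH:6][c:9](-c2ccccc2)[cH:8]1.FC(F)(F)[C:4]#[CH:5]>>O=C1O[C@H:7]2[CH:6]=[C:9](c3ccccc3)[C@@H:8]1[CH:5]=[C:4]2C(F)(F)F`. The step drawn here, read from left to right, is a Diels-Alder reaction of a 2-pyrone with an alkyne. The pyrone `O=c1o[cH:7][cH:6][c:9](-c2ccccc2)[cH:8]1` is a six-membered ring of five carbons and one oxygen. Round the ring from the oxygen stand C7, C6, C9, C8 and the carbonyl carbon. C7 bears a hydrogen and is bonded to the ring oxygen. C8 bears a hydrogen and is bonded to the carbonyl carbon. C6 bears a hydrogen, and C9, which lies between C6 and C8, carries the phenyl group. The alkyne `FC(F)(F)[C:4]#[CH:5]` has two different ends: C4 carries the trifluoromethyl group and C5 a hydrogen.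

Two bonds form, and each joins one molecule to the other: C8-C5 and C7-C4. The hydrogen-bearing end of the alkyne therefore bonds to the pyrone carbon next to the phenyl-bearing C9, and the end with the trifluoromethyl group bonds to the pyrone carbon attached to the ring oxygen. Within the pyrone, C8-C9 drops to a single bond, C6-C7 drops to a single bond, and C9-C6 rises to a double bond. The triple bond C5-C4 becomes a double bond.

The product `O=C1O[C@H:7]2[CH:6]=[C:9](c3ccccc3)[C@@H:8]1[CH:5]=[C:4]2C(F)(F)F` is bicyclic. Its new six-membered ring runs through C7, C6, C9, C8, C5 and C4, and the ester link of ring oxygen and carbonyl carbon spans C7 and C8, which each keep one hydrogen.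

Electronic energies in the gas phase, barriers from the separated molecules; both levels on geometries from B3LYP-D3(BJ)/def2-SVP. This step's barrier is 23.1 kcal/mol at B3LYP/def2-SVP and 14.2 kcal/mol at B3LYP-D3(BJ)/def2-SVP: it moves by -8.9 kcal/mol. Among the 163 steps of its class computed alike the median move is -9.9 kcal/mol; between -11.0 kcal/mol and -8.7 kcal/mol lie eight of ten: this step lies inside that span. What to allow for on a next step of this class computed alike: 1.2 kcal/mol around the barrier at B3LYP/def2-SVP with the class's median added, as in eight of ten or more of these steps. For this step the sum is 13.2 kcal/mol and the barrier at B3LYP-D3(BJ)/def2-SVP 14.2 kcal/mol: 1.0 kcal/mol apart, within the allowance; with nothing added the two barriers lie 8.9 kcal/mol apart; this step is itself among the 163 steps counted.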